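Two bonds have to be made in `c1ccc([C:8]#[N+:1][S-:3])cc1.Fc1ccccc1[CH:7]=[CH2:5]>>Fc1ccccc1[C@@H:7]1[S:3][N:1]=[C:8](c2ccccc2)[CH2:5]1`: C8-C5 and S3-C7. No bond is drawn as broken outright, yet two bonds lose order in the drawing: C5-C7 drops to a single bond, and C8-N1, a triple bond on the left, stands as a double bond on the right. The step drawn here, read from left to right, is a 1,3-dipolar cycloaddition of a nitrile sulfide to an alkene.

The left side can be read as a chain of three atoms. C8 carries the phenyl group and is triply bonded to N1, which bears the formal positive charge; S3, at the other end, bears the formal negative charge. The alkene offers two carbons of unlike substitution: C5 is a methylene end, while C7 holds a hydrogen and the benzene ring, whose fluorine stands on the ring carbon next to the point of attachment. The drawing pairs C8 with the methylene end and S3 with the substituted carbon, and a stereocentre arises at C7. The product holds a five-membered ring. Sulfur and nitrogen stand next to each other in that ring, and three carbons complete it.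

Three matters remain open from the drawing: where the transition state stands along the path, how high the barrier is, and how far the forming bonds have come at that point. For all that comes, the setting, unless another is named: electronic energy, B3LYP-D3(BJ)/def2-SVP, the gas phase, with a barrier measured from the complex of the two partners. Likewise, by bond order is meant the Wiberg bond order in the IAO basis, by charge the IAO charge.

The atoms to look at are the two pairs that must join, C8 with C5 and S3 with C7: the point at 1% of the stretch of the path in which the bonds change has an electronic energy at B3LYP-D3(BJ)/def2-SVP in the gas phase of 7.8 kcal/mol above the complex of the two partners, with 2.70 Å for C8-C5 (bond order 0.05), 3.11 Å for S3-C7 (0.05).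

Where does the transition state lie? The transition state comes at 31% of the stretch of the path in which the bonds change. How long are C8-C5 and S3-C7 there? The point at 31% of the stretch of the path in which the bonds change has an electronic energy at B3LYP-D3(BJ)/def2-SVP in the gas phase of 12.1 kcal/mol above the complex of the two partners, with 2.23 Å for C8-C5 (bond order 0.29), 2.87 Å for S3-C7 (0.19). How high is the barrier? The climb comes out as a barrier of 12.1 kcal/mol above the complex of the two partners, in electronic energy at B3LYP-D3(BJ)/def2-SVP in the gas phase, and beside it stands a barrier of 15.3 kcal/mol above the complex of the two partners, in electronic energy at ωB97M-V/def2-TZVP//B3LYP-D3(BJ)/def2-SVP in the gas phase. How far have the two forming bonds come at that saddle point? Early or late is judged here by the bond orders: on average the two forming bonds have come 25% of their way at the transition state (early under 40%, late over 60%), which makes it early; the place on the way, in per cent of the stretch, is a second measure. Along the path the bonds change in one stage.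

Beyond the saddle point, the same pairs of atoms, C8 with C5 and S3 with C7, are the ones to look at: the point at 99% of the stretch of the path in which the bonds change has an electronic energy at B3LYP-D3(BJ)/def2-SVP in the gas phase of 27.5 kcal/mol below the complex of the two partners, with 1.53 Å for C8-C5 (bond order 0.98), 2.07 Å for S3-C7 (0.84). From the point at 99% of that stretch the energy has 5.7 kcal/mol yet to fall to the minimum at the product end of the path. The path as a whole has a reaction energy of -33.2 kcal/mol between the minima at the two ends of the path, in electronic energy at B3LYP-D3(BJ)/def2-SVP in the gas phase. On the same geometries the more reliable ωB97M-V/def2-TZVP gives this step a reaction energy of -43.3 kcal/mol.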